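`C1CCC(/[CH:3]=[CH:9]/[O:6][CH2:7][C:8]#[CH:5])C1`

A cyclopentyl ring sits on C3, one carbon of the double bond between C3 and C9. The other carbon of that double bond, C9, carries the oxygen O6. O6 is joined to the methylene carbon C7, and C7 is joined to the alkyne carbon C8. The triple bond runs from C8 to the terminal carbon C5, which bears one hydrogen. The reaction as drawn is `C1CCC(/[CH:3]=[CH:9]/[O:6][CH2:7][C:8]#[CH:5])C1>>C1CCC([C@H:3]([CH:5]=[C:8]=[CH2:7])[CH:9]=[O:6])C1`. The step drawn here, read from left to right, is a propargyl Claisen-type [3,3]-sigmatropic rearrangement to an allene. In the drawn product, C3 bears the cyclopentyl ring, the aldehyde carbon C9 and the allene end C5. C3-C5 forms and O6-C7 breaks. C9-O6 rises to a double bond, C3-C9 drops to a single bond, C5-C8 drops from a triple to a double bond, and C7-C8 rises to a double bond. At the transition state the reacting atoms form a ring of six atoms.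

The forecaster reasoned that these atoms would shift through a single cyclic transition state with no intermediate, in one stage. The forecaster judged the carbon-oxygen bond to be the weaker of the two changing bonds. It reasoned that O6-C7 would lengthen first and change earlier than C3-C5. The forecaster argued that a step needing all six atoms engaged in a cyclic geometry would have a central transition state. The forecaster reasoned that the unactivated termini would set the barrier, and it expected the terminal alkyne and the alkyl group at C3 to lower that value slightly.

What follows is electronic energy at B3LYP-D3(BJ)/def2-SVP in the gas phase wherever nothing else is named, with each barrier counted from the minimum at the reactant end of the path. In addition, charges are IAO charges and bond orders are Wiberg bond orders in the IAO basis. The two bonds to watch along the path are C3-C5 and O6-C7: at 23% of the stretch of the path in which the bonds change the electronic energy at B3LYP-D3(BJ)/def2-SVP in the gas phase is 21.4 kcal/mol above the minimum at the reactant end of the path, with C3-C5 at 2.37 Å (bond order 0.14), O6-C7 at 1.56 Å (0.79).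

Where does the transition state lie? The transition state comes at 41% of the stretch of the path in which the bonds change. The blind forecast that the transition state would be central does not hold: the two forming and breaking bonds have made 39% of their change in bond order at the transition state, on average: by that measure (under 40% early, over 60% late) it is early; where it lies on the way, in per cent of the stretch, is another measure.

How high does the path reach? The calculation yields a barrier in electronic energy above the minimum at the reactant end of the path at ωB97M-V/def2-TZVP//B3LYP-D3(BJ)/def2-SVP in the gas phase that comes to 30.6 kcal/mol. Beside it stands a barrier in electronic energy above the minimum at the reactant end of the path at B3LYP-D3(BJ)/def2-SVP in the gas phase that comes to 26.1 kcal/mol. The blind forecast of 29.0 kcal/mol for the barrier in electronic energy above the minimum at the reactant end of the path at B3LYP-D3(BJ)/def2-SVP in the gas phase was 2.9 kcal/mol too high.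

Do C3-C5 and O6-C7 change together or one after the other? O6-C7 is half changed at 44% of the stretch of the path in which the bonds change. For the forming bond, C3-C5 is half changed at 52% of that stretch. The blind forecast that O6-C7 would change before C3-C5 along the path has the numbers leaning in its favour: they put O6-C7 ahead, though not by enough on every measure for a firm call.

Beyond the transition state, with C3-C5 and O6-C7 again in view, at 76% of the stretch of the path in which the bonds change the electronic energy at B3LYP-D3(BJ)/def2-SVP in the gas phase is 7.6 kcal/mol above the minimum at the reactant end of the path, with C3-C5 at 1.79 Å (bond order 0.79), O6-C7 at 2.18 Å (0.11). The point at 76% of that stretch is not the path's end: its energy stands 31.5 kcal/mol above the minimum at the product end of the path. Overall the calculation finds a reaction energy of -23.9 kcal/mol in electronic energy between the minima at the two ends of the path at B3LYP-D3(BJ)/def2-SVP in the gas phase.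

How many stages does the whole path have? The blind forecast that the path would run in one stage holds: the path runs in one stage.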